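`C=[C:7](/[C:1](N)=[CH:9]\C)[N:6](C)N`

Which bonds between the labelled atoms N6, C9, C1 and C7 have to be made and broken in `C=[C:7](/[C:1](N)=[CH:9]\C)[N:6](C)N>>C=[C:7]1[C-:1](N)[C@H:9](C)[N@@+:6]1(C)N`?

The bonds that change in this step: a carbon-nitrogen bond forms and a carbon-carbon double bond becomes a single bond; the members of its class, steps that start from one molecule, drawn from a public data set and recomputed here, share this pattern. The sorting looks at the changing bonds and at which of them share an atom, at nothing beyond in the molecule; the members hold up to 10 non-hydrogen atoms.

What is the reactant? It is one open-chain molecule with two carbon-carbon double bonds. One joins C7 to a methylene end, the other joins C1 to C9, and C7 and C1 are bonded to each other.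

What sits at these atoms? C7 also bears N6, and N6 bears a methyl group and an amino group. C1 bears a second amino group. C9 bears one hydrogen and a methyl group.

Which bonds change? N6-C9 forms, between the nitrogen on C7 and the methyl-bearing carbon of the double bond. C1-C9 drops to a single bond. No bond breaks outright.

What is new in the product? A four-membered ring of N6, C7, C1 and C9 now stands, with the methylene end outside it on C7. N6 bears a formal positive charge, with bonds to three carbons and to the amino nitrogen. C1 bears a formal negative charge beside its amino group. C9 is a stereocentre, bonded to N6, C1, its methyl group and its hydrogen.

Measured from the minimum at the reactant end of the path, the two barriers share one level, B3LYP-D3(BJ)/def2-SVP in the gas phase, which also gave geometries and harmonic frequencies; in this class one molecule passes through the saddle point. At absolute zero the vibrations still hold energy, the zero-point energy; its change up to the saddle point corrects the electronic barrier. This step's barrier goes from 69.6 kcal/mol in electronic energy to 67.8 kcal/mol with zero-point energy: by -1.8 kcal/mol. 77 of this class's steps give a median correction of -2.0 kcal/mol; their middle four fifths span -2.7 kcal/mol to -1.3 kcal/mol; the step told here lies inside that range. A margin of 0.7 kcal/mol around the electronic barrier less 2.0 kcal/mol took in at least four in five of these steps: keep it for a further step. Checked on this step itself: 67.6 kcal/mol from the rule, 67.8 kcal/mol from the calculation, a distance of 0.2 kcal/mol, inside the margin.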